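Study notes, azide plus isocyanate, written so I can find my way back into this later. Start with the drawing: `Fc1ccc([N:5]=[N+:8]=[N-:1])cc1.C[N:2]=[C:6]=O>>C[n:2]1[n:1][n:8][n:5](-c2ccc(F)cc2)[c:6]1=O`. On the azide, N5 carries the para-fluorophenyl ring, and the fluorine sits para to N5 on that ring. N8 is the middle nitrogen with the formal plus charge, and N1 is the terminal nitrogen with the formal minus charge. On the isocyanate, N2 carries the methyl group, C6 carries the oxygen, and a double bond joins N2 to C6.

As drawn, from left to right, this step is a 1,3-dipolar cycloaddition of an organic azide to an isocyanate.

Which bonds have to change can be read from the product. It holds a five-membered ring, running N1, N2, C6, N5, N8 and back to N1. All five ring atoms come from the two molecules drawn on the left: three nitrogens from the azide, plus N2 and C6 from the isocyanate. Two bonds form. N5-C6 joins the nitrogen bearing the aryl ring to the carbon bearing the oxygen, and N1-N2 joins the terminal azide nitrogen to the nitrogen bearing the methyl group. As drawn, N5-N8 drops to a single bond, and C6-N2 drops to a single bond too. The oxygen stays on C6 as a carbonyl, the methyl group stays on N2, and the aryl ring stays on N5.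

What the drawing leaves open is the energy and the place of the transition state. Conventions for everything below: unless something else is named, barriers are counted from the complex of the two partners and given in electronic energy, in the gas phase, at B3LYP-D3(BJ)/def2-SVP. Bond orders are Wiberg bond orders in the IAO basis and charges are IAO charges. The path runs in one stage.

Where does the transition state lie? The transition state lies at 38% of the stretch of the path in which the bonds change. The atoms to watch at that spot are N5, C6, N1 and N2. Once 38% of the stretch of the path in which the bonds change lies behind, the electronic energy at B3LYP-D3(BJ)/def2-SVP in the gas phase has come to 27.8 kcal/mol above the complex of the two partners; N5-C6 measures 2.04 Å (bond order 0.33), N1-N2 measures 2.04 Å (0.35).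

How high is the barrier? The calculation gives a 27.8 kcal/mol barrier in electronic energy above the complex of the two partners at B3LYP-D3(BJ)/def2-SVP in the gas phase, alongside a 30.8 kcal/mol barrier in electronic energy above the complex of the two partners at ωB97M-V/def2-TZVP//B3LYP-D3(BJ)/def2-SVP in the gas phase.

How far have N5-C6 and N1-N2 come at the transition state, counted in bond order? At the transition state the two forming bonds stand, on average, at 30% of their change in bond order; under 40% counts as early and over 60% as late, so it is early; the per cent of the stretch measures something else, the place on the way.

On along the path, N5-C6 and N1-N2 are again the bonds to read. Once 96% of the stretch of the path in which the bonds change lies behind, the electronic energy at B3LYP-D3(BJ)/def2-SVP in the gas phase has come to 16.1 kcal/mol below the complex of the two partners; N5-C6 measures 1.51 Å (bond order 0.97), N1-N2 measures 1.41 Å (1.10).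

Note that the point at 96% of that stretch is not the path's end: its energy stands 8.1 kcal/mol above the minimum at the product end of the path. The step has a reaction energy of -24.2 kcal/mol in electronic energy between the minima at the two ends of the path at B3LYP-D3(BJ)/def2-SVP in the gas phase.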